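At the reactant end of the path lies one open chain, and the step drawn from it reads `O=[N+]([O-])[C:7](/[CH:8]=[CH:9]/COC[CH:1]=[CH2:4])=[CH2:6]>>O=[N+]([O-])[C:7]1=[CH:8][C@H:9]2COC[C@@H:1]2[CH2:4][CH2:6]1`. The step drawn here, read from left to right, is an intramolecular Diels-Alder reaction.

Take the chain from its nitro end. The nitro group sits on C7, and C7 is double-bonded to the methylene end C6. C7 is also joined to C8, and C8 is double-bonded to C9, so the four carbons C6, C7, C8 and C9 form a row that holds two double bonds. From C9 a tether runs through a methylene group, an oxygen atom and another methylene group to C1, and C1 is double-bonded to the terminal carbon C4.

Two bonds form: C9-C1 and C6-C4. C8-C7 rises to a double bond. C9-C8, C7-C6 and C1-C4 each drop to a single bond. The nitro group stays on C7, which is now a ring carbon.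

The product as drawn holds a six-membered carbon ring fused to a five-membered ring that contains the oxygen atom.

The path can now be followed in numbers. Unless something else is named, barriers are counted from the minimum at the reactant end of the path and given in electronic energy, in the gas phase, at B3LYP-D3(BJ)/def2-SVP. The bond orders are of Wiberg's kind, in the IAO basis and the charges are IAO charges.

How far apart do C9 and C1 stand on the climb, and C6 and C4? Once 26% of the stretch of the path in which the bonds change lies behind, the electronic energy at B3LYP-D3(BJ)/def2-SVP in the gas phase has come to 12.1 kcal/mol above the minimum at the reactant end of the path; C9-C1 measures 2.45 Å (bond order 0.13), C6-C4 measures 2.51 Å (0.15).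

Where does the transition state lie? The transition state is reached at 44% of the stretch of the path in which the bonds change.

How high is that saddle point? The climb comes out as a barrier of 14.7 kcal/mol at B3LYP-D3(BJ)/def2-SVP in the gas phase, in electronic energy, above the minimum at the reactant end of the path. Beside it stands a barrier of 19.7 kcal/mol at ωB97M-V/def2-TZVP//B3LYP-D3(BJ)/def2-SVP in the gas phase, in electronic energy, above the minimum at the reactant end of the path. The two rings of the product meet at C9-C1, and at the saddle point the ring fusion is trans.

How far have the two forming bonds come at the transition state? At the transition state the two forming bonds stand, on average, at 32% of their change in bond order; under 40% counts as early and over 60% as late, so it is early; the per cent of the stretch measures something else, the place on the way. The path runs in one stage.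

Past the saddle point, the atoms to look at are again C9 and C1, and C6 and C4. Once 73% of the stretch of the path in which the bonds change lies behind, the electronic energy at B3LYP-D3(BJ)/def2-SVP in the gas phase has come to 1.0 kcal/mol below the minimum at the reactant end of the path; C9-C1 measures 1.96 Å (bond order 0.69), C6-C4 measures 1.90 Å (0.81).

At 73% of that stretch the path is not yet at its end: the energy there lies 39.6 kcal/mol above the minimum at the product end of the path. The step as a whole has a reaction energy of -40.6 kcal/mol at B3LYP-D3(BJ)/def2-SVP in the gas phase, in electronic energy, between the minima at the two ends of the path.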